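Which bonds are new and which are gone when the alkene and the peracid of this step react, and what stands at the reacting atoms? On the left of `C/[CH:9]=[CH:8]/OC(F)(F)F.N#Cc1cccc([C:5](=[O:7])[O:6][OH:2])c1>>C[C@H:9]1[C@H:8](OC(F)(F)F)[O:2]1.N#Cc1cccc([C:5]([OH:7])=[O:6])c1`, C9 carries a methyl group and C8 carries a trifluoromethoxy group, bound to C8 through its oxygen, and each of these two carbons bears one hydrogen. The step drawn here, read from left to right, is an epoxidation of an alkene by a peracid (the Prilezhaev reaction). The alkene has its double bond between C9 and C8. The peracid is a benzene ring with two groups meta to each other: a cyano group and the peracid group. In that group, the carbon C5 holds O7 as its carbonyl oxygen and O6 as its link to O2, and O2 bears H2. On the product side stand two molecules. One is an epoxide, with a three-membered ring. The other is a carboxylic acid on the cyano-bearing benzene ring. O2 holds two bonds on either side of the arrow: to O6 and H2 on the left, to C9 and C8 on the right. The O2-O6 bond and the O2-H2 bond break, while C9-O2 and C8-O2 form. H2 passes from O2 to O7, where the H2-O7 bond forms. C9-C8 drops to a single bond. At C5, O6-C5 rises to a double bond and C5-O7 drops to a single bond, which makes O6 the carbonyl oxygen of the acid and O7 its hydroxyl oxygen.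
By reaction energy is meant the difference between the separate, relaxed molecules of the two sides; only the level of the energy changes: the geometries are those of B3LYP-D3(BJ)/def2-SVP; the energies are electronic, in the gas phase. At B3LYP-D3(BJ)/def2-SVP this step's reaction energy is -53.4 kcal/mol; at B3LYP-D3(BJ)/def2-TZVP it is -50.5 kcal/mol: a shift of +2.9 kcal/mol. Within the class, over 503 counted steps, the median shift is +2.8 kcal/mol and eight of ten fall between +2.3 kcal/mol and +3.4 kcal/mol; this step is among those counted and lies inside that span. With a further step of this class in hand, its reaction energy at B3LYP-D3(BJ)/def2-SVP plus 2.8 kcal/mol stands for the one at B3LYP-D3(BJ)/def2-TZVP; the margin is 0.6 kcal/mol (how far the span above reaches from its median); it is the shift's spread that the margin measures: how near either level comes to the true value is another matter. On this step: -53.4 kcal/mol plus 2.8 kcal/mol gives -50.6 kcal/mol, against -50.5 kcal/mol at B3LYP-D3(BJ)/def2-TZVP; 0.1 kcal/mol apart, inside the margin.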